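Look at `COC(=O)C[C:1]#[N+:6][S-:3].Fc1cccc([CH:8]=[O:2])c1>>COC(=O)C[C:1]1=[N:6][S:3][O:2][C@@H:8]1c1cccc(F)c1` and name the bonds: C1-C8 and S3-O2 have to be made, and no bond has to be broken outright. The step drawn here, read from left to right, is a 1,3-dipolar cycloaddition of a nitrile sulfide to a carbonyl group. This way round is one of two ways in which these two partners could add; calculation alone does not settle which way such partners take in an experiment.

What is the left-hand molecule? It is the nitrile sulfide: you see C1 triple-bonded to N6, with the formal plus charge on N6 and the formal minus charge on S3, which is attached to N6. What hangs on C1? A methylene group, and that methylene carries a methyl ester group. Now the partner, which is an aldehyde. Its C8 carries one hydrogen and a benzene ring and is double-bonded to O2, and on the ring a fluorine stands meta to C8.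

Now trace the atoms for yourself. C1 takes C8 as a new neighbour, S3 takes O2, and you get a five-membered ring of C1, N6, S3, O2 and C8. In the product, C1-N6 is drawn as a double bond, C8-O2 drops to a single bond, and the formal charges on N6 and S3 are gone. What has become of C8? It now carries O2, C1, its hydrogen and the fluorinated ring, and the drawing gives it one definite configuration.

One level serves throughout, B3LYP-D3(BJ)/def2-SVP, and the energies are electronic; every barrier is taken from the separated molecules; a solvent model enters by single points alone, on the geometries optimised in the gas phase. This step's barrier stands at 9.0 kcal/mol in the gas phase and at 13.1 kcal/mol in a conductor-like polarizable continuum model of acetonitrile: a change of +4.1 kcal/mol. Taking the 52 counted steps of the class together, the median shift of the barrier is +3.8 kcal/mol; eight of ten lie between +2.1 kcal/mol and +5.3 kcal/mol; this step does not belong to those counted and lies within that span; most steps that come with a remark of their own, like the one given above, were kept out of such counts. Where a further step of this class comes in, add 3.8 kcal/mol to the value in the gas phase, and the result estimates that step's barrier in the conductor-like model of acetonitrile; the margin on that is 1.7 kcal/mol (so far does the span reach from its median); such a margin leaves the continuum model's own error aside. On the present step 9.0 kcal/mol plus 3.8 kcal/mol comes out at 12.8 kcal/mol; the calculation in the conductor-like model of acetonitrile gives 13.1 kcal/mol; the two lie 0.3 kcal/mol apart, inside the margin; had nothing been added, 4.1 kcal/mol would lie between the two.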